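One starting structure, `C[Si](C)(C)/[CH:6]=[CH:9]/[CH2:5][O:8][C:2](C)=[CH2:7]`, leads into two rival paths, and both make and break the very same bonds; they differ by name alone, chair and boat. Read along the chain, C6 carries the trimethylsilyl group and is double-bonded to C9, C9 is joined to C5, C5 to O8, O8 to C2, and C2, which bears a methyl group, is double-bonded to C7. C6 and C7 stand at the two ends of this chain, unbonded in the reactant. Both paths carry out the same reaction, `C[Si](C)(C)/[CH:6]=[CH:9]/[CH2:5][O:8][C:2](C)=[CH2:7]>>C[Si](C)(C)[C@@H:6]([CH2:7][C:2](C)=[O:8])[CH:9]=[CH2:5]`, and both end at `[CH2:5]=[CH:9][C@H:6]([CH2:7][C:2](C)=[O:8])[Si](C)(C)C`. In that product the trimethylsilyl group stays on C6, C6 is now joined to C7, and O8 has left C5 and remains on C2 as a ketone oxygen.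

In the same step, C7-C6 forms and O8-C5 breaks. C2-O8 rises to a double bond and C5-C9 rises to a double bond, while C7-C2 drops to a single bond and C9-C6 drops to a single bond. The atoms C7, C2, O8, C5, C9 and C6 thus make up a ring of six reacting atoms at the transition state, and every bond of that ring changes. On one path the ring is a chair, on the other a boat. Two distances gauge the reaction at each saddle point, the forming C7-C6 and the breaking O8-C5, and the bond orders of the same two bonds give a second gauge. Bond orders are Wiberg bond orders in the IAO basis, at B3LYP-D3(BJ)/def2-SVP.

How far have these two bonds come at each transition state, and which of them has moved further? How high is each barrier? And where do the two transition states part?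

Take the chair path. The optimised structure shows 2.36 Å for C7-C6 and 1.92 Å for O8-C5 at the chair transition state. On average the two forming and breaking bonds stand at 43% of their change in bond order. Which of the two has moved further here? At the chair transition state, O8-C5 is further along than C7-C6, with a synchronicity of 0.74 at the chair transition state.

Now the boat path. Its optimised structure shows 2.43 Å for C7-C6 and 1.97 Å for O8-C5 at the boat transition state. On average the two forming and breaking bonds stand at 44% of their change in bond order. The same question applies to this structure. At the boat transition state, O8-C5 is further along than C7-C6, with a synchronicity of 0.67 at the boat transition state. And where along the path do the two saddle points stand? The transition state is central in both paths.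

How high do these saddle points lie? The level is ωB97M-V/def2-TZVP//B3LYP-D3(BJ)/def2-SVP in the gas phase and the energies are given in electronic energy, unless something else is named; a barrier is counted from the reactant at its lowest located minimum. In the calculation, from the chair path to the boat path the barrier in electronic energy above the reactant at its lowest located minimum at ωB97M-V/def2-TZVP//B3LYP-D3(BJ)/def2-SVP in the gas phase goes up by 3.0 kcal/mol, from 31.9 kcal/mol to 34.9 kcal/mol. The chair path is favoured over the boat path, of the paths computed. Read with the energies of the optimisation itself, the barrier in electronic energy above the reactant at its lowest located minimum at B3LYP-D3(BJ)/def2-SVP in the gas phase on the chair path, 25.9 kcal/mol, is lower than that on the boat path, 28.3 kcal/mol. And what of the reaction energy on each path? The reaction energy in electronic energy between the separate, relaxed molecules of the two sides at ωB97M-V/def2-TZVP//B3LYP-D3(BJ)/def2-SVP in the gas phase on the chair path, -18.8 kcal/mol, and that on the boat path, -19.1 kcal/mol, are about the same.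

Where, then, do the two transition states part? The first thing to ask about is the overall extent of bond change. The mean share of their change in bond order that the two forming and breaking bonds have made at the chair transition state, 43%, and that at the boat transition state, 44%, are about the same. Does the balance between the forming and the breaking bond differ? The synchronicity at the chair transition state, 0.74, is larger than that at the boat transition state, 0.67. As for the breaking bond, O8-C5 at the chair transition state, 1.92 Å, is shorter than that bond at the boat transition state, 1.97 Å. At the forming bond, C7-C6 at the boat transition state, 2.43 Å, is longer than that bond at the chair transition state, 2.36 Å. Does the barrier go along with the C7-C6 distance at the transition state?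

In this pair the lower barrier in electronic energy above the reactant at its lowest located minimum at ωB97M-V/def2-TZVP//B3LYP-D3(BJ)/def2-SVP in the gas phase goes with the shorter C7-C6 distance at the transition state.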